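`C[Si](C)(C)Oc1cc[c:5](-[c:2]2[n:6][o:9][c:1](=O)[o:4]2)cn1>>C[Si](C)(C)Oc1cc[c:5]([N:6]=[C:2]=[O:4])cn1.O=[C:1]=[O:9]`

`O=[c:1]1[o:9][n:6][c:2](-[c:5]2ccc(-c3ncco3)nc2)[o:4]1>>O=[C:1]=[O:9].c1coc(-c2cc[c:5]([N:6]=[C:2]=[O:4])cn2)n1`

One class holds both reactions shown: taken from left to right as drawn, either one is a loss of carbon dioxide from a dioxazolone to an isocyanate (the Lossen type).

The single change between the two structures is one group on the pyridine ring: a trimethylsiloxy group in the trimethylsiloxy member, an oxazol-2-yl group in the oxazol-2-yl member. The trimethylsiloxy group is a silicon atom with three methyl groups, bound to the pyridine through oxygen. The oxazol-2-yl group is a five-membered ring with one oxygen and one nitrogen, bound to the pyridine through the carbon between those two atoms.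

On the left-hand side of each reaction stands one molecule: a pyridine with a five-membered dioxazolone ring on C5. That ring is made of C2, N6, O9, C1 and O4; C2 carries the bond to C5, and C1 carries a carbonyl oxygen outside the ring. On the right-hand side stand two molecules: the pyridine with an isocyanate on C5, and carbon dioxide, made of C1, O9 and the carbonyl oxygen. C5-N6 forms. Three bonds break: C5-C2, N6-O9 and C1-O4. C2-O4 rises to a double bond, and O9-C1 rises to a double bond.

The changed group is on none of the atoms whose bonds change and next to none of them. On both sides it sits on the ring carbon three ring bonds from C5, counted either way round the ring, and that carbon is bonded to the ring nitrogen.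

Lower means more negative or less positive, and a lower member is named only where the two differ by more than 1.0 kcal/mol; right-hand side less left-hand side, taken between the separate, relaxed molecules of the two sides: that is either member's reaction energy; neither the level nor the medium changes: each number is a reaction energy at B3LYP-D3(BJ)/def2-SVP in the gas phase; the four numbers rest on the structures optimised at B3LYP-D3(BJ)/def2-SVP, on which the harmonic frequencies are computed at the same level; the conditions behind a free energy are an ideal gas at 1 atm for each molecule, and 298.15 K; one molecule ends as two in both reactions: translation and rotation are gained at the cost of vibration, a gain of entropy that the free energy counts and the electronic energy does not.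

In electronic energy, -39.5 kcal/mol is computed as the reaction energy of the trimethylsiloxy member, -42.0 kcal/mol as that of the oxazol-2-yl member: a difference of 2.5 kcal/mol, and the oxazol-2-yl member lies lower.

The trimethylsiloxy member has a reaction energy of -53.6 kcal/mol in free energy, the oxazol-2-yl member one of -56.0 kcal/mol, so that the oxazol-2-yl member lies 2.4 kcal/mol lower.

The difference, the oxazol-2-yl member's reaction energy less the trimethylsiloxy member's, is what a formal exchange would cost or give: the oxazol-2-yl member's reaction forwards together with the trimethylsiloxy member's backwards.

The step from electronic energy to free energy changes the reaction energy of the trimethylsiloxy member by -14.1 kcal/mol and that of the oxazol-2-yl member by -14.0 kcal/mol: the difference goes from -2.5 kcal/mol to -2.4 kcal/mol, a change of 0.1 kcal/mol.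

The count for this class covers 269 pairs built from 190 reactions: a reaction energy shifts by 14.1 kcal/mol in the median, a difference by 0.3 kcal/mol (sizes only); eight in ten differences change by 0.6 kcal/mol at most; a lower member is named in electronic energy in 104 pairs; in free energy that member stays lower in 93, gives way in none, and the call is too close in 11; this pair is part of that count.

Looking ahead to the next pair of this class, the difference in electronic energy serves as the estimate in free energy, to within 0.6 kcal/mol eight times out of ten; the ranking is kept in 93 of 104 ranked pairs; single reaction energies are shifted at least twice as much, 14.1 kcal/mol against 0.3 kcal/mol in the median; whether the harmonic treatment is right in itself, these counts do not say.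

This pair: a change of 0.1 kcal/mol in the difference, within the 0.6 kcal/mol that covers eight pairs in ten; the oxazol-2-yl member stays the lower member, in electronic energy and in free energy.

How often such an estimate holds was counted on some computed cases of the class; for further cases it may hold less often.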